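As drawn in `C[C@@]1(S(C)(=O)=O)C[C@:1]2(C)[N:4]=[N:8][C@H:7]1[N:3]=[N:9]2>>C[C@@]1(S(C)(=O)=O)C[C:1](C)=[N:4][N:8]=[CH:7]1.[N:3]#[N:9]`, the reacting carbon C1 carries a methyl group and the reacting carbon C7 a hydrogen, while the ring carbon next to C7 bears a second methyl group and a methylsulfonyl group and the ring carbon next to C1 is a methylene. As drawn, from left to right, this step is a retro-Diels-Alder loss of dinitrogen from the bicyclic adduct of an azine and an alkene.

The bicyclic adduct has eight ring atoms, with C1 and C7 as its bridgeheads. Three bridges of two atoms each join them. One is the pair N4 and N8, linked by a double bond, with N4 on C1 and N8 on C7. The second is the pair N9 and N3, also linked by a double bond, with N9 on C1 and N3 on C7. The third is the two-carbon bridge of the methylene and the quaternary carbon that holds the sulfonyl substituent. Every pair of bridges closes a six-membered ring.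

Two bonds break, C1-N9 and N3-C7, and both tie the same nitrogen bridge to the bridgeheads. That bridge departs as dinitrogen, `[N:3]#[N:9]`, in which N9-N3 rises to a triple bond. In the nitrogen bridge that stays, C1-N4 rises to a double bond, C7-N8 rises to a double bond, and N8-N4 drops to a single bond. New in the six-membered ring of `C[C:1]1=[N:4][N:8]=[CH:7][C@](C)(S(C)(=O)=O)C1` is a chain of two carbon-nitrogen double bonds linked by a nitrogen-nitrogen single bond; C1 now bears its methyl group and C7 its hydrogen, each with three neighbours. Of the three stereocentres drawn in the adduct, C1, C7 and the quaternary carbon, only the quaternary carbon remains, with its drawn configuration unchanged.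

B3LYP-D3(BJ)/def2-SVP for energies, geometries and harmonic frequencies alike, an ideal gas at 298.15 K and 1 atm; in this class one molecule passes through the saddle point, and barriers count from the reactant at its lowest located minimum. Added here are the changes in zero-point energy and thermal enthalpy and the entropy term, which is minus the temperature times the change in entropy. In electronic energy 7.7 kcal/mol, in free energy 5.6 kcal/mol: this reaction's correction comes to -2.1 kcal/mol. The entropy term alone comes to -0.5 kcal/mol: a single molecule keeps its translation and nearly all its rotation on the way to the saddle point. 214 reactions counted for the class: a median correction of -2.2 kcal/mol, four in five between -2.4 kcal/mol and -1.9 kcal/mol; here it lies inside that range. What to try on a further reaction of the class: take off 2.2 kcal/mol, allow a margin of 0.3 kcal/mol; at least four cases in five stayed inside that. What the median correction gives here, 5.5 kcal/mol, misses the computed 5.6 kcal/mol by 0.1 kcal/mol: inside the margin.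

How often such an estimate holds was counted on some computed cases of the class; for further cases it may hold less often.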